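At the saddle point of `C[C:4]1([NH2:9])[CH2:8][CH:5]1N>>C[C:4](=[CH2:8])[CH:5](N)[NH2:9]`, the reacting atoms C4, N9, C5 and C8 form a ring of four atoms. A class here gathers steps in which the same bonds change; in this step a carbon-nitrogen bond forms, a carbon-carbon bond breaks, a carbon-nitrogen bond breaks and a carbon-carbon single bond becomes a double bond; its fellow members are steps that start from one molecule, from two public data sets, recomputed here. For the class it counts which bonds change and which of them share an atom, nothing else in the molecule; no member has more than 10 non-hydrogen atoms.

The reactant is a neutral cyclopropane with an amino group on each of two neighbouring ring carbons, and its three-membered ring consists of C4, C5 and C8. C4 is a quaternary carbon that bears a methyl group and the amino nitrogen N9. C5 bears one hydrogen and the second amino group, and C8 is the ring methylene with its two hydrogens. Both amino groups are primary, and no atom carries a formal charge. The new carbon-nitrogen bond, C5-N9, forms at the ring carbon that already holds an amino group. C5-C8 breaks, which opens the three-membered ring. C4-N9 breaks as well, and C4-C8 rises to a double bond. The product is an open-chain alkene with a terminal methylene end at C8, and its C5 bears two amino groups and one hydrogen on the same carbon.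

B3LYP-D3(BJ)/def2-SVP, gas phase, for energies, geometries and harmonic frequencies alike; in this class one molecule passes through the saddle point, and both barriers count from the minimum at the reactant end of the path. A barrier with zero-point energy is the electronic barrier plus the change in the energy that vibrations retain at absolute zero. In electronic energy the barrier is 62.3 kcal/mol, with zero-point energy 58.6 kcal/mol: this step's correction comes to -3.7 kcal/mol. 387 steps of the class are counted: their median correction is -2.6 kcal/mol, and four of five run from -3.4 kcal/mol to -1.6 kcal/mol; this step's correction lies under that range. With only the electronic barrier of a further step in hand: take off 2.6 kcal/mol, keep 1.0 kcal/mol as margin; at least four of five counted steps lay inside. Applied here the rule yields 59.7 kcal/mol, the calculation 58.6 kcal/mol; that leaves 1.1 kcal/mol, which is outside the margin.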